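At the reactant end there are two copies of the same molecule, `CC(Cl)=C=O`, each a carbon bearing a methyl group and a chlorine, doubly bonded to a carbonyl carbon. With labels, one copy reads `C[C:6](Cl)=[C:4]=O` and the other `CC(Cl)=[C:3]=[O:1]`. The product is `C/C(Cl)=[C:3]1/[C@@:6](C)(Cl)[C:4](=O)[O:1]1`, a four-membered ring.

What has to happen to get there can be read from the drawings. One copy brings its carbon-carbon double bond, C6 and C4; the other brings its carbonyl group, C3 and O1. C6-C3 forms and C4-O1 forms. C6-C4 drops to a single bond, and C3-O1 drops to a single bond. The second copy keeps its own carbon-carbon double bond, which ends up outside the ring, and the carbonyl oxygen on C4 stays where it is.

Three things are open. Do the two new bonds change in one go or in sequence? Where on the way does the energy reach its top? How high is that top?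

Two conventions are needed for the walk. On the bonds, by bond order is meant the Wiberg bond order in the IAO basis. On the energies, what follows is electronic energy at B3LYP-D3(BJ)/def2-SVP in the gas phase wherever nothing else is named, with each barrier counted from the complex of the two partners.

Now the walk from the reactant side. The thing to watch is the pair of contacts, carbon to carbon and carbon to oxygen, and how each stands on the climb. In the calculation, 26% into the stretch of the path in which the bonds change, the electronic energy at B3LYP-D3(BJ)/def2-SVP in the gas phase stands at 20.3 kcal/mol above the complex of the two partners; C6-C3 is 2.07 Å long (bond order 0.32), C4-O1 is 2.43 Å long (0.07).

Where is the top of the path? According to the computed profile, the transition state comes at 32% of the stretch of the path in which the bonds change. How high is it? The saddle point corresponds to a barrier in electronic energy above the complex of the two partners at B3LYP-D3(BJ)/def2-SVP in the gas phase that comes to 21.2 kcal/mol. A second energy on the same geometries yields a barrier in electronic energy above the complex of the two partners at ωB97M-V/def2-TZVP//B3LYP-D3(BJ)/def2-SVP in the gas phase that comes to 21.1 kcal/mol.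

Beyond the top, the thing to look at is again the same pair, now on the product side, where the ring is closing at its oxygen corner. There, 75% into the stretch of the path in which the bonds change, the electronic energy at B3LYP-D3(BJ)/def2-SVP in the gas phase stands at 5.9 kcal/mol below the complex of the two partners; C6-C3 is 1.56 Å long (bond order 0.90), C4-O1 is 1.70 Å long (0.66).

Is there any stop on the way, between the two bond formations? As computed, the path runs in one stage.

What remains is the sequence of the two new bonds within that single passage. The answer from the bond orders followed over the whole way is that along the path C4-O1 lags behind C6-C3.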